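Fork first: the same two molecules at the start, and two ways to join them. One partner is the dipole `[CH:4]#[N+:5][S-:6]`: C4 carries a hydrogen and a triple bond to N5, N5 bears the formal plus charge, and S6 bears the formal minus charge. The other partner is the imine `C/[N:8]=[CH:9]/CC(F)(F)F`: N8 carries a methyl group and a double bond to C9, and C9 carries a hydrogen and the trifluoroethyl group. The dipole offers two ends, C4 and S6. The imine offers two atoms, N8 and C9. Each end of the dipole has to find one imine atom, and there are exactly two ways to match them up.

One matching puts C4 on C9 and S6 on N8: `[CH:4]#[N+:5][S-:6].C/[N:8]=[CH:9]/CC(F)(F)F>>C[N:8]1[S:6][N:5]=[CH:4][C@H:9]1CC(F)(F)F`. The carbon to dipole carbon path: this way round is one of two ways in which these two partners could add; calculation alone does not settle which way such partners take in an experiment. The other matching, the carbon to dipole sulfur path, puts C4 on N8 and S6 on C9: `[CH:4]#[N+:5][S-:6].C/[N:8]=[CH:9]/CC(F)(F)F>>C[N:8]1[CH:4]=[N:5][S:6][C@H:9]1CC(F)(F)F`.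

Reading the drawings side by side: on the carbon to dipole carbon path, C4-C9 and S6-N8 form, C9-N8 drops to a single bond, and C4-N5 goes from triple to double as drawn. On the carbon to dipole sulfur path, C4-N8 and S6-C9 form, N8-C9 drops to a single bond, and C4-N5 again goes from triple to double as drawn. Worth keeping in mind when rereading: C4 bonds to carbon on one path and to nitrogen on the other, and S6 bonds to nitrogen on one and to carbon on the other. Two bonds form on each path, and each product is a five-membered ring: `C[N:8]1[S:6][N:5]=[CH:4][C@H:9]1CC(F)(F)F` and `C[N:8]1[CH:4]=[N:5][S:6][C@H:9]1CC(F)(F)F`. Going round the rings, one reads N8, S6, N5, C4, C9 and the other N8, C4, N5, S6, C9. In both, C9 keeps its hydrogen and the trifluoroethyl group, and N8 keeps its methyl group.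

What is open: how far have the new bonds come at each transition state, how high is each barrier, and what at the transition states goes along with the barriers?

By bond order is meant the Wiberg bond order in the IAO basis, by charge the IAO charge, at B3LYP-D3(BJ)/def2-SVP. Take the matching of C4 with C9. C4-C9 has covered 38% of the way to its product bond order at the transition state of the carbon to dipole carbon path, and S6-N8 has covered 30% of the way to its product bond order. Now the other matching. C4-N8 has covered 27% of the way to its product bond order at the transition state of the carbon to dipole sulfur path, and S6-C9 has covered 16% of the way to its product bond order. Where do these saddle points stand along their paths? The transition state is early in both paths.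

Next, the heights. Energies are given in electronic energy at ωB97M-V/def2-TZVP//B3LYP-D3(BJ)/def2-SVP in the gas phase, unless something else is named, and a barrier is counted from the separated molecules. How high does each transition state stand? Going from the carbon to dipole carbon path to the carbon to dipole sulfur path lowers the barrier in electronic energy above the separated molecules at ωB97M-V/def2-TZVP//B3LYP-D3(BJ)/def2-SVP in the gas phase by 11.9 kcal/mol, from 16.0 kcal/mol to 4.1 kcal/mol. The carbon to dipole sulfur path is favoured over the carbon to dipole carbon path, of the paths computed. A second pair of barriers stands beside these: the barrier in electronic energy above the separated molecules at B3LYP-D3(BJ)/def2-SVP in the gas phase on the carbon to dipole carbon path, 10.1 kcal/mol, is higher than that on the carbon to dipole sulfur path, -0.2 kcal/mol. And the products? The reaction energy in electronic energy between the separate, relaxed molecules of the two sides at ωB97M-V/def2-TZVP//B3LYP-D3(BJ)/def2-SVP in the gas phase on the carbon to dipole carbon path, -38.5 kcal/mol, is higher than that on the carbon to dipole sulfur path, -49.0 kcal/mol.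

Then the transition states themselves, one atom at a time. S6 meets a different imine atom on each path, so its charge comes up for a look. The charge on S6 at the transition state of the carbon to dipole carbon path, 0.14 e, is more positive than that at the transition state of the carbon to dipole sulfur path, -0.11 e. The imine atoms next. The calculation has a charge of -0.28 e on N8 at the transition state of the carbon to dipole carbon path beside a charge of -0.01 e on C9. The other path shows a charge of -0.21 e on N8 at the transition state of the carbon to dipole sulfur path beside a charge of 0.03 e on C9. That leaves C4, the carbon of the dipole. The charge on C4 at the transition state of the carbon to dipole carbon path, -0.07 e, is more negative than that at the transition state of the carbon to dipole sulfur path, -0.01 e.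

Does the barrier go along with the charge on C4 at the transition state?

In this pair the lower barrier in electronic energy above the separated molecules at ωB97M-V/def2-TZVP//B3LYP-D3(BJ)/def2-SVP in the gas phase goes with the less negative charge on C4 at the transition state.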